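`C[N+:8](C)([CH2:4][CH3:3])[CH-:5][c:7]1ccccc1Cl`

H3-C5 has to be made, and H3-C3 and C4-N8 have to be broken, in the reaction `C[N+:8](C)([CH2:4][CH3:3])[CH-:5][c:7]1ccccc1Cl>>[CH2:3]=[CH2:4].C[N:8](C)[CH2:5][c:7]1ccccc1Cl`. As drawn, from left to right, this step is an alpha',beta elimination of a free ammonium ylide over five centres, the ylide carbon taking the beta hydrogen, giving an alkene and a tertiary amine.

What stands on the left? A single molecule carries both formal charges, plus on N8 and minus on C5. N8 bears two methyl groups, an ethyl group attached through C4 with C3 as its methyl end, and C5. C5 carries one hydrogen and a benzene ring joined at C7, and a chlorine sits on the ring carbon next to C7.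

What stands on the right? Two neutral molecules. One is ethene, built from C3 and C4, with two hydrogens on each carbon. The other is the tertiary amine, in which N8 bears the two methyl groups and C5. C5 here carries two hydrogens, one of them H3, along with the chlorinated ring.

Which atoms change partners? H3 passes from C3 to C5, where H3-C5 is the new bond. C4 parts from N8 as C4-N8 is lost, and C3-C4 rises to a double bond. The five centres are H3, C3, C4, N8 and C5.

Each reaction energy is taken between the separate, relaxed molecules of the two sides; both levels are run on one set of geometries, from B3LYP-D3(BJ)/def2-SVP; the comparison is of electronic energies in the gas phase. At B3LYP/def2-SVP this step's reaction energy is -33.0 kcal/mol; at B3LYP-D3(BJ)/def2-SVP it is -25.1 kcal/mol: the reaction energy shifts by +7.9 kcal/mol. In this class, with 34 steps counted, the median shift is +7.7 kcal/mol, with eight of ten between +6.8 kcal/mol and +7.9 kcal/mol; among those counted, this step lies at the upper end of that span. For a further step in this class, add 7.7 kcal/mol to its reaction energy at B3LYP/def2-SVP to estimate the one at B3LYP-D3(BJ)/def2-SVP, give or take 0.9 kcal/mol (how far that span reaches from its median); it is the shift's spread that the margin measures: how near either level comes to the true value is another matter. Worked on this step, -33.0 kcal/mol plus 7.7 kcal/mol makes -25.3 kcal/mol; the value computed at B3LYP-D3(BJ)/def2-SVP is -25.1 kcal/mol; the difference, 0.2 kcal/mol, is inside the margin.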